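`C/[N:7]=[N+:9](\C)[N-:2]C1CC1.C[C:8]#[C:6]Br`

Look at what sits on the reacting atoms. In the azimine, N7 carries a methyl group; N9, the middle nitrogen, carries another methyl group and the formal plus charge; N2 carries a cyclopropyl group and the formal minus charge. The alkyne has a methyl group on C8 and a bromine on C6. The two ends of the triple bond differ, as do the two outer nitrogens, and the drawing pairs them in one way: methyl-bearing N7 with bromine-bearing C6, and cyclopropyl-bearing N2 with methyl-bearing C8. The step as drawn is `C/[N:7]=[N+:9](\C)[N-:2]C1CC1.C[C:8]#[C:6]Br>>C[N:7]1[N:9](C)[N:2](C2CC2)[C:8](C)=[C:6]1Br`.

The step drawn here, read from left to right, is a 1,3-dipolar cycloaddition of an azimine to an alkyne.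

Two bonds form, N7-C6 and N2-C8, and they close a ring of five atoms. The azimine gives N7, N9 and N2 to that ring, and the alkyne gives C8 and C6. In the drawn product, N7-N9 drops to a single bond and C6-C8 is drawn as a double bond. The formal charges of the azimine are gone in the drawn product, and the ring keeps the bromine on C6 and the methyl group on C8.

The drawing leaves two things open: where the top of the barrier lies on the way, and how high it stands. To follow the atoms along the path, two conventions come in. Energies are given in electronic energy at B3LYP-D3(BJ)/def2-SVP in the gas phase, unless something else is named, and a barrier is counted from the complex of the two partners. Bond orders are Wiberg bond orders in the IAO basis.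

Take N7 with C6 and N2 with C8: at 3% of the stretch of the path in which the bonds change the electronic energy at B3LYP-D3(BJ)/def2-SVP in the gas phase is 10.4 kcal/mol above the complex of the two partners, with N7-C6 at 2.65 Å (bond order 0.06), N2-C8 at 2.64 Å (0.06).

Where on that stretch does the transition state lie? The transition state lies at 41% of the stretch of the path in which the bonds change.

How high does it stand? The calculation gives a barrier of 16.1 kcal/mol in electronic energy above the complex of the two partners at B3LYP-D3(BJ)/def2-SVP in the gas phase. Beside it stands a barrier of 18.9 kcal/mol in electronic energy above the complex of the two partners at ωB97M-V/def2-TZVP//B3LYP-D3(BJ)/def2-SVP in the gas phase.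

How much of the change in the two new bonds has been made there? The two forming bonds have made 27% of their change in bond order at the transition state, on average: by that measure (under 40% early, over 60% late) it is early; where it lies on the way, in per cent of the stretch, is another measure. The path runs in one stage.

Go on along the path and look again at N7 with C6 and N2 with C8: at 49% of the stretch of the path in which the bonds change the electronic energy at B3LYP-D3(BJ)/def2-SVP in the gas phase is 15.3 kcal/mol above the complex of the two partners, with N7-C6 at 2.08 Å (bond order 0.40), N2-C8 at 2.17 Å (0.36). At 49% of that stretch the path is not yet at its end: the energy there lies 63.4 kcal/mol above the minimum at the product end of the path. The step comes out with a -48.1 kcal/mol reaction energy in electronic energy between the minima at the two ends of the path at B3LYP-D3(BJ)/def2-SVP in the gas phase.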